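How far does the barrier of this step differ from level to level of theory?

The ring in which the bonds change in the step `C1CC1[N+:8](=[CH2:7])[O-:1].C[C:6](CO)=[CH2:9]>>C[C@:6]1(CO)[CH2:7][N:8](C2CC2)[O:1][CH2:9]1` has five atoms at the saddle point: C7, N8, O1, C9 and C6. The step drawn here, read from left to right, is a 1,3-dipolar cycloaddition of a nitrone to an alkene.

On the left, C7 is double-bonded to N8, and N8 also carries O1 and a cyclopropyl group. N8 has a positive formal charge and O1 a negative one. In the second molecule, C6 is double-bonded to the methylene end C9 and bears a methyl group and a hydroxymethyl group. Two bonds form: C7-C6 forms and O1-C9 forms. C7-N8 drops to a single bond, and C6-C9 drops to a single bond. N8-O1 is drawn single on both sides. The product holds a ring of five atoms, running from C6 through C7, N8, O1 and C9 back to C6, with both formal charges gone. The saddle point is exo, with the methyl group on C6 as the reference group.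

The saddle point and the minima on both sides were optimised at B3LYP-D3(BJ)/def2-SVP, and every other level is a single point on those structures. What does going to each other level do to the barrier? How high does the barrier then stand at each level? What reaction energy goes with each?

The setting, unless another is named: electronic energy, B3LYP-D3(BJ)/def2-SVP, the gas phase, with a barrier measured from the separated molecules.

Take the shifts one level at a time, beginning with the levels that keep the basis set of the geometry. Going from B3LYP-D3(BJ)/def2-SVP to B3LYP/def2-SVP//B3LYP-D3(BJ)/def2-SVP, in electronic energy in the gas phase, raises the barrier, counted from the separated molecules, by 8.9 kcal/mol. Likewise, going from B3LYP-D3(BJ)/def2-SVP to ωB97X-D/def2-SVP//B3LYP-D3(BJ)/def2-SVP, in electronic energy in the gas phase, raises the barrier, counted from the separated molecules, by 1.8 kcal/mol. Two levels remain, each with a functional and a basis set of its own. Next, going from B3LYP-D3(BJ)/def2-SVP to M06-2X/6-311+G(d,p)//B3LYP-D3(BJ)/def2-SVP, in electronic energy in the gas phase, raises the barrier, counted from the separated molecules, by 3.7 kcal/mol. Finally, going from B3LYP-D3(BJ)/def2-SVP to ωB97M-V/def2-TZVP//B3LYP-D3(BJ)/def2-SVP, in electronic energy in the gas phase, raises the barrier, counted from the separated molecules, by 5.2 kcal/mol.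

Now the barriers, in the same order of levels, with the geometry's own level at the head. The calculation starts from a 10.4 kcal/mol barrier above the separated molecules, in electronic energy at B3LYP-D3(BJ)/def2-SVP in the gas phase. The saddle point then carries a 19.3 kcal/mol barrier above the separated molecules, in electronic energy at B3LYP/def2-SVP//B3LYP-D3(BJ)/def2-SVP in the gas phase. The next level in line gives a 12.2 kcal/mol barrier above the separated molecules, in electronic energy at ωB97X-D/def2-SVP//B3LYP-D3(BJ)/def2-SVP in the gas phase. Then comes a 14.1 kcal/mol barrier above the separated molecules, in electronic energy at M06-2X/6-311+G(d,p)//B3LYP-D3(BJ)/def2-SVP in the gas phase. The last level in line gives a 15.6 kcal/mol barrier above the separated molecules, in electronic energy at ωB97M-V/def2-TZVP//B3LYP-D3(BJ)/def2-SVP in the gas phase.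

Now the reaction energies, in the same order of levels. The step carries a -32.6 kcal/mol reaction energy between the separate, relaxed molecules of the two sides, in electronic energy at B3LYP-D3(BJ)/def2-SVP in the gas phase. Then comes a -25.4 kcal/mol reaction energy between the separate, relaxed molecules of the two sides, in electronic energy at B3LYP/def2-SVP//B3LYP-D3(BJ)/def2-SVP in the gas phase. The next level in line gives a -39.3 kcal/mol reaction energy between the separate, relaxed molecules of the two sides, in electronic energy at ωB97X-D/def2-SVP//B3LYP-D3(BJ)/def2-SVP in the gas phase. After it stands a -36.0 kcal/mol reaction energy between the separate, relaxed molecules of the two sides, in electronic energy at M06-2X/6-311+G(d,p)//B3LYP-D3(BJ)/def2-SVP in the gas phase. The last level in line gives a -35.6 kcal/mol reaction energy between the separate, relaxed molecules of the two sides, in electronic energy at ωB97M-V/def2-TZVP//B3LYP-D3(BJ)/def2-SVP in the gas phase.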